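`C[C:4](C)=[S+:1][O-:8].COC(=O)[C:3](OC(C)=O)=[CH2:9]`

Two methyl groups sit on C4 of the sulfine, C3 of the alkene carries a methyl ester group and an acetoxy group, and its partner C9 is a methylene end. The reaction as drawn is `C[C:4](C)=[S+:1][O-:8].COC(=O)[C:3](OC(C)=O)=[CH2:9]>>COC(=O)[C@:3]1(OC(C)=O)[C:4](C)(C)[S:1][O:8][CH2:9]1`. The step drawn here, read from left to right, is a 1,3-dipolar cycloaddition of a sulfine (a thiocarbonyl oxide) to an alkene.

On the left, the sulfine `C[C:4](C)=[S+:1][O-:8]` is a three-atom chain: C4 is double-bonded to S1, and S1 holds O8, with a formal positive charge on the sulfur and a formal negative charge on the oxygen. The alkene `[CH2:9]=[C:3](OC(C)=O)C(=O)OC` has its double bond between C3 and C9. The ester group is joined to C3 through its carbonyl carbon, and the acetoxy group through its oxygen. On the right stands a single molecule, `COC(=O)[C@@:3]1(OC(C)=O)[CH2:9][O:8][S:1][C:4]1(C)C`, with a five-membered ring that runs from C3 to C4, S1, O8 and C9 and back to C3. Two bonds form. C4-C3 forms, joining the carbon end of the sulfine to the alkene carbon that bears the ester group. O8-C9 forms, joining the oxygen end of the sulfine to the methylene end of the alkene. C4-S1 drops to a single bond, and C3-C9 drops to a single bond. The product is drawn with formal charges on neither S1 nor O8. C3 and C4 are now neighbours in the ring, and between them they hold all four of its substituents. C3 is a stereocentre, drawn as one configuration.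

Electronic energies in the gas phase are used throughout; one set of geometries, optimised at B3LYP-D3(BJ)/def2-SVP, serves both levels; by reaction energy is meant the difference between the separate, relaxed molecules of the two sides. The reaction energy of this step is -26.1 kcal/mol at B3LYP/def2-SVP, -37.5 kcal/mol at B3LYP-D3(BJ)/def2-SVP, a shift of -11.4 kcal/mol. For this class (512 counted steps), shifts run from -11.6 kcal/mol to -7.4 kcal/mol in eight cases of ten, with a median of -9.6 kcal/mol; this step, one of those counted, lies inside that span. On a further step of the class, the class's rule gives that step's reaction energy at B3LYP-D3(BJ)/def2-SVP as the one at B3LYP/def2-SVP less 9.6 kcal/mol, give or take 2.2 kcal/mol, that span's farthest reach from its median; what the margin covers is the shift's spread among the counted steps, not the error of either level. This step by the rule: -26.1 kcal/mol less 9.6 kcal/mol comes to -35.7 kcal/mol; at B3LYP-D3(BJ)/def2-SVP the calculation gives -37.5 kcal/mol; the difference, 1.8 kcal/mol, is inside the margin. A basis as small as def2-SVP describes oxidised sulfur poorly. B3LYP-D3(BJ)/def2-SVP puts this step's reaction energy too low: on the same geometries ωB97M-V/def2-TZVP gives -30.1 kcal/mol.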